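The bonds to make in `C1[C@]2(C)[C@H](C(=CC[C@H]2C(C)(CC1)C)C)C[C@H](C[CH:1]=[CH2:8])O.c1cc(F)ccc1[C:9]#[N+:3][O-:6]>>c1(F)ccc(cc1)[C:9]1[CH2:8][C@H:1]([O:6][N:3]=1)C[C@@H](C[C@H]1C(=CC[C@H]2C(C)(CCC[C@@]21C)C)C)O` are C8-C9 and C1-O6. The drawing shows a cycloaddition of a nitrile oxide to a terminal alkene. On the substrate, C8 is the terminal methylene carbon and C1 carries one hydrogen and the side chain, where a methylene group separates C1 from the carbon bearing the hydroxyl group. C8-C1 is drawn as a double bond and becomes a single bond in the product. The other double bond of the substrate, in the fused six-membered rings, stands unchanged in the product. On the fluorophenyl nitrile oxide, C9 carries the aromatic ring, with fluorine on the ring carbon opposite the one bonded to C9. N3 sits between C9 and O6, with a formal plus charge on N3 and a formal minus charge on O6. C9-N3 is drawn as a triple bond there and as a double bond in the product, which has a new five-membered ring. The energies and coordinates were obtained with a neural network potential, OrbMol v2. The potential aims to copy ωB97M-V/def2-TZVPD. Energies and geometries both carry a correction from a small network trained on related steps at the potential's target DFT level.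

That drawing leaves me with practical questions. How close are the new partners at the transition state? The computed structure has a C8-C9 separation of 2.16 Å and C1-O6 at 2.38 Å at the saddle point. For comparison, the calculation yields C8-C9 at 1.51 Å at the path's product end and a C1-O6 distance of 1.45 Å at the product end. The charges and the Wiberg bond orders come from GFN2-xTB. How far has each bond changed at that point? Next come the new bonds, with C8-C9 with a bond order of 0.26 at the saddle and C1-O6 with a bond order of 0.16. Beside them stand C8-C1 with a bond order of 1.69, C9-N3 with a bond order of 2.06 and N3-O6 with a bond order of 1.36. Which partner gives electrons? The substrate has given up electron density at the saddle point, and the fluorophenyl nitrile oxide has taken up electron density at the saddle point.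

How high is the barrier, and where does the step finish? The measure is gas-phase electronic energy, from the separated molecules. The step comes out with an activation barrier of 10.3 kcal/mol. For the whole step there is a reaction energy of -53.4 kcal/mol between the separated, relaxed molecules of the two sides. A single initial conformer stands behind the barrier. A hydrogen bond that is not drawn joins a hydroxyl hydrogen to O6 at all three points.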